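In the reaction `C[C:1](=O)[O:6][N-:3][C:2](=[O:8])[c:5]1cccc(C(F)(F)F)c1>>C[C:1](=O)[O-:6].FC(F)(F)c1ccc[c:5]([N:3]=[C:2]=[O:8])c1`, the nitrogen N3 carries the formal negative charge and has two neighbours on the left-hand side. One neighbour is the carbonyl carbon C2, which holds O8 and is joined to the ring atom C5. The other neighbour is O6, the oxygen that links N3 to the acetyl group through C1. The benzene ring bears a trifluoromethyl group meta to C5. Reading across the arrow, one bond forms and two break: C5-N3 forms, while C5-C2 and N3-O6 break. C2-N3 rises to a double bond, and on the right-hand side N3 stands between the ring and C2, with O8 still on C2. O6 departs with the acetyl group as a separate anion.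

The step drawn here, read from left to right, is a Lossen rearrangement of an O-acyl hydroxamate anion to an isocyanate and a carboxylate ion.

From the structures alone, the acetoxy group would be expected to be a good leaving group. The forecaster reasoned that the polar continuum should stabilize the departing acetate and lower the barrier. An aryl ring was thought to migrate readily. The forecaster thought the trifluoromethyl group should slow that migration somewhat. It judged that the anionic nitrogen would be a strong driving force for the step. For the overall energy, the forecaster argued that a weak nitrogen-oxygen bond would be traded for a strong carbon-nitrogen double bond. It also reasoned that the negative charge would move onto a delocalized carboxylate, and that both changes should make the reaction energy negative.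

A single saddle point can carry several barriers, each correct on its own terms, so the convention has to be fixed at the outset. What follows is electronic energy at ωB97M-V/def2-TZVP on geometries from B3LYP-D3(BJ)/ma-def2-SVP (with p functions on hydrogen) in a conductor-like polarizable continuum model of water wherever nothing else is named, with each barrier counted from the minimum at the reactant end of the path; the geometries were optimised in that medium too.

On that footing, the calculation gives a barrier in electronic energy above the minimum at the reactant end of the path at ωB97M-V/def2-TZVP//B3LYP-D3(BJ)/ma-def2-SVP (with p functions on hydrogen) in a conductor-like polarizable continuum model of water that comes to 32.1 kcal/mol. As to the height of the climb, the blind forecast of 22.0 kcal/mol for the barrier in electronic energy above the minimum at the reactant end of the path at ωB97M-V/def2-TZVP//B3LYP-D3(BJ)/ma-def2-SVP (with p functions on hydrogen) in a conductor-like polarizable continuum model of water came out 10.1 kcal/mol too low.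

The kind of energy can now be varied, starting from this bare electronic figure. Zero-point energy is the first term to enter, and the step then has a barrier in electronic energy with zero-point energy above the minimum at the reactant end of the path at ωB97M-V/def2-TZVP//B3LYP-D3(BJ)/ma-def2-SVP (with p functions on hydrogen) in a conductor-like polarizable continuum model of water that comes to 29.0 kcal/mol. Thermal terms come next, and the saddle point stands at a barrier in enthalpy above the minimum at the reactant end of the path at ωB97M-V/def2-TZVP//B3LYP-D3(BJ)/ma-def2-SVP (with p functions on hydrogen) in a conductor-like polarizable continuum model of water that comes to 29.7 kcal/mol. Treating every vibration as harmonic, the free-energy description yields a barrier in free energy (harmonic, 1 atm) above the minimum at the reactant end of the path at ωB97M-V/def2-TZVP//B3LYP-D3(BJ)/ma-def2-SVP (with p functions on hydrogen) in a conductor-like polarizable continuum model of water that comes to 27.4 kcal/mol.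

The treatment of low modes after Grimme gives each vibration an entropy between that of a harmonic oscillator and that of a free rotor, closer to the rotor the softer the vibration, while zero-point energy and enthalpy stay harmonic. With that treatment, the step shows a barrier in free energy (low modes after Grimme, 1 atm) above the minimum at the reactant end of the path at ωB97M-V/def2-TZVP//B3LYP-D3(BJ)/ma-def2-SVP (with p functions on hydrogen) in a conductor-like polarizable continuum model of water that comes to 28.1 kcal/mol.

The standard state is the last choice among the kinds of energy. For harmonic vibrations, the calculation then arrives at a barrier in free energy (harmonic, 1 M) above the minimum at the reactant end of the path at ωB97M-V/def2-TZVP//B3LYP-D3(BJ)/ma-def2-SVP (with p functions on hydrogen) in a conductor-like polarizable continuum model of water that comes to 27.4 kcal/mol. With the low modes treated as just described, the corresponding entry is a barrier in free energy (low modes after Grimme, 1 M) above the minimum at the reactant end of the path at ωB97M-V/def2-TZVP//B3LYP-D3(BJ)/ma-def2-SVP (with p functions on hydrogen) in a conductor-like polarizable continuum model of water that comes to 28.1 kcal/mol.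

The electronic method is the remaining variable, and here the structures stay fixed. With the saddle point and the minima on both sides kept as optimised at B3LYP-D3(BJ)/ma-def2-SVP (with p functions on hydrogen), the barrier in electronic energy above the minimum at the reactant end of the path in a conductor-like polarizable continuum model of water comes to 28.4 kcal/mol at B3LYP-D3(BJ)/ma-def2-SVP (with p functions on hydrogen), 26.0 kcal/mol at B3LYP-D3(BJ)/def2-TZVP, 33.5 kcal/mol at M06-2X/def2-TZVP, 29.9 kcal/mol at PBE0-D3(BJ)/def2-TZVP and 32.1 kcal/mol at ωB97M-V/def2-TZVP.

Beyond the saddle point, the path ends at the two fragments `CC(=O)[O-]` and `O=C=Nc1cccc(C(F)(F)F)c1`. The step has a reaction energy of -35.0 kcal/mol in electronic energy between the minima at the two ends of the path at B3LYP-D3(BJ)/ma-def2-SVP (with p functions on hydrogen) in a conductor-like polarizable continuum model of water. The same step shows a reaction energy of -30.6 kcal/mol in electronic energy between the minima at the two ends of the path at ωB97M-V/def2-TZVP//B3LYP-D3(BJ)/ma-def2-SVP (with p functions on hydrogen) in a conductor-like polarizable continuum model of water. The blind forecast of -28.0 kcal/mol for the reaction energy in electronic energy between the minima at the two ends of the path at ωB97M-V/def2-TZVP//B3LYP-D3(BJ)/ma-def2-SVP (with p functions on hydrogen) in a conductor-like polarizable continuum model of water came out 2.6 kcal/mol too high.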